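Take a look at the two partners as drawn, `C/[N+:3]([CH2-:5])=[CH:2]/[C:1](C)=O` and `O=[N+]([O-])[CH:6]=[CH2:8]`. What sits on the reacting atoms? C2 carries the acetyl group, with C1 as its carbonyl carbon, and a double bond joins it to N3. N3 bears a methyl group and a formal positive charge, and C5 is a bare methylene end with a formal negative charge. In the other molecule, C6 holds the nitro group, C8 is a bare methylene end, and C6-C8 is a double bond.

Which ways can they join? Two bonds form in any case, one from C2 and one from C5, and each can reach either end of the alkene. One way, drawn as `C/[N+:3]([CH2-:5])=[CH:2]/[C:1](C)=O.O=[N+]([O-])[CH:6]=[CH2:8]>>C[N:3]1[CH2:5][CH2:8][C@@H:6]([N+](=O)[O-])[C@H:2]1[C:1](C)=O`, C2-C6 and C5-C8 form, and the carbons bearing the acetyl and nitro groups end up bonded, as in `CC(=O)[C@@H]1[C@H]([N+](=O)[O-])CCN1C`. The other way, drawn as `C/[N+:3]([CH2-:5])=[CH:2]/[C:1](C)=O.O=[N+]([O-])[CH:6]=[CH2:8]>>C[N:3]1[CH2:5][C@H:6]([N+](=O)[O-])[CH2:8][C@@H:2]1[C:1](C)=O`, C2-C8 and C5-C6 form, and those two carbons end up apart, with C8 between them, as in `C[C:1](=O)[C@H:2]1[CH2:8][C@@H:6]([N+](=O)[O-])[CH2:5][N:3]1C`. Each product is a five-membered ring. In every case C6-C8 and C2-N3 drop to single bonds. Each way also comes in two shapes: in the endo shape the nitro group points to the side of the dipole's middle atom, and in the exo shape away from it. You have four paths to follow: exo substituted carbons bonded, exo substituted carbons apart, endo substituted carbons apart and endo substituted carbons bonded.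

What would you guess from the structures alone? The forecaster reasoned that the acetyl group would pull electron density out of C2. It reasoned that C5 would then carry the nucleophilic character of the dipole. The forecaster thought that the nitro group would drain density from C8 and make C8 the electrophilic end. The forecaster expected that C5 would pair with C8 and that C2-C6 would close the ring. It argued that joining C5 to C6 and C2 to C8 would go against the electronic grain, and that both apart paths should lie clearly higher. The forecaster reasoned that the nitro group in the endo shape should mix with the occupied orbitals of the dipole, so endo should lie below exo in each pair. The forecaster judged that the gap between the two regiochemistries should exceed the gap between endo and exo.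

One convention before any energy: unless something else is named, barriers are counted from the separated molecules and given in electronic energy, in the gas phase, at ωB97M-V/def2-TZVP//B3LYP-D3(BJ)/def2-SVP. The blind forecast that the barriers would rise in the order the endo substituted carbons bonded path, the exo substituted carbons bonded path, the endo substituted carbons apart path and the exo substituted carbons apart path does not hold: in rising order of the barrier in electronic energy above the separated molecules at ωB97M-V/def2-TZVP//B3LYP-D3(BJ)/def2-SVP in the gas phase: the endo substituted carbons bonded path, -5.2 kcal/mol, and the endo substituted carbons apart path, -5.0 kcal/mol, about the same; the exo substituted carbons bonded path, -0.9 kcal/mol, and the exo substituted carbons apart path, -0.5 kcal/mol, about the same.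

Now set the two endo paths side by side: the barrier in electronic energy above the separated molecules at ωB97M-V/def2-TZVP//B3LYP-D3(BJ)/def2-SVP in the gas phase of the endo substituted carbons apart path and that of the endo substituted carbons bonded path lie 0.2 kcal/mol apart, which counts as about the same. The endo substituted carbons bonded path and the endo substituted carbons apart path lie too close to name a winner. And across the two shapes? The barrier in electronic energy above the separated molecules at ωB97M-V/def2-TZVP//B3LYP-D3(BJ)/def2-SVP in the gas phase of the exo substituted carbons bonded path lies 4.3 kcal/mol above that of the endo substituted carbons bonded path. Over all four paths you have a range of 4.7 kcal/mol between the lowest and the highest value of the barrier in electronic energy above the separated molecules at ωB97M-V/def2-TZVP//B3LYP-D3(BJ)/def2-SVP in the gas phase in the series.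

Now open the transition states, and for that you need the terms: the charges are IAO charges and the bond orders are of Wiberg's kind, in the IAO basis, at B3LYP-D3(BJ)/def2-SVP. The transition state is early in all four paths. Take the two exo paths: on average the two forming bonds stand at 23% of their change in bond order at the transition state of the exo substituted carbons bonded path, and on average the two forming bonds stand at 25% of their change in bond order at the transition state of the exo substituted carbons apart path. Now the two endo paths: on average the two forming bonds stand at 25% of their change in bond order at the transition state of the endo substituted carbons apart path, and on average the two forming bonds stand at 19% of their change in bond order at the transition state of the endo substituted carbons bonded path.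

Do the two new bonds keep pace? In rising order of the synchronicity at the transition state: the endo substituted carbons bonded path, 0.54; the exo substituted carbons bonded path, 0.64; the endo substituted carbons apart path, 0.77; the exo substituted carbons apart path, 0.87. With the substituted carbons bonded, the two forming bonds can be told apart: at the transition state of the exo substituted carbons bonded path, C2-C6 is less advanced than C5-C8, and at the transition state of the endo substituted carbons bonded path, C2-C6 is less advanced than C5-C8.

Which charges do the alkene carbons carry? The calculation has a charge of -0.28 e on C8 at the transition state of the exo substituted carbons bonded path, with a charge of -0.13 e on C6. Its endo partner shows a charge of -0.27 e on C8 at the transition state of the endo substituted carbons bonded path, with a charge of -0.13 e on C6. Over on the other regiochemistry you find a charge of -0.27 e on C8 at the transition state of the exo substituted carbons apart path, with a charge of -0.16 e on C6. Its endo partner shows a charge of -0.26 e on C8 at the transition state of the endo substituted carbons apart path, with a charge of -0.16 e on C6.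

What about the products? In rising order of the reaction energy in electronic energy between the separate, relaxed molecules of the two sides at ωB97M-V/def2-TZVP//B3LYP-D3(BJ)/def2-SVP in the gas phase: the exo substituted carbons apart path, -60.9 kcal/mol, and the endo substituted carbons bonded path, -60.0 kcal/mol, about the same; the endo substituted carbons apart path, -58.9 kcal/mol, and the exo substituted carbons bonded path, -58.1 kcal/mol, about the same.

How far do the barriers hang on the level? The exo paths show a barrier of -7.4 kcal/mol in electronic energy above the separated molecules at B3LYP-D3(BJ)/def2-SVP in the gas phase on the exo substituted carbons bonded path and a barrier of -4.7 kcal/mol in electronic energy above the separated molecules at B3LYP-D3(BJ)/def2-SVP in the gas phase on the exo substituted carbons apart path. The endo paths show a barrier of -9.5 kcal/mol in electronic energy above the separated molecules at B3LYP-D3(BJ)/def2-SVP in the gas phase on the endo substituted carbons apart path and a barrier of -11.6 kcal/mol in electronic energy above the separated molecules at B3LYP-D3(BJ)/def2-SVP in the gas phase on the endo substituted carbons bonded path.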